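`C[N-:4][N+:8]#[C:6]c1c(F)c(F)c(F)c(F)c1F.C1C[C:1](=[O:9])C1`

The ring in which the bonds change has five atoms, N4, N8 and C6 from one molecule and O9 and C1 from the other, in the step `C[N-:4][N+:8]#[C:6]c1c(F)c(F)c(F)c(F)c1F.C1C[C:1](=[O:9])C1>>C[N:4]1[N:8]=[C:6](c2c(F)c(F)c(F)c(F)c2F)[O:9][C:1]12CCC2`. In `C[N-:4][N+:8]#[C:6]c1c(F)c(F)c(F)c(F)c1F`, N4 carries a methyl group, N8 stands between N4 and C6, and C6 carries a benzene ring with five fluorine atoms. In `[O:9]=[C:1]1CCC1`, C1 is the carbonyl carbon of a four-membered ring and O9 is its oxygen. Two bonds form, C6-O9 and N4-C1, so the five atoms close into a new ring. O9-C1 drops to a single bond. C6-N8 is drawn triple on the left and double on the right. C1 stays in the four-membered ring and becomes an atom shared by both rings.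

The step drawn here, read from left to right, is a 1,3-dipolar cycloaddition of a nitrile imine to a carbonyl group.

How high is the barrier of this step, and what exactly does that number refer to? How far does it move when the kind of energy changes, and how far when the level of theory changes?

One convention comes first: the level is ωB97M-V/def2-TZVP//B3LYP-D3(BJ)/def2-SVP in the gas phase, the energies are given in electronic energy and a barrier is counted from the separated molecules, unless something else is named. For this saddle point the calculation gives a barrier of 7.9 kcal/mol in electronic energy above the separated molecules at ωB97M-V/def2-TZVP//B3LYP-D3(BJ)/def2-SVP in the gas phase.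

Zero-point energy is the vibrational energy that a molecule keeps even in its lowest vibrational state. With that term included, the step shows a barrier of 9.3 kcal/mol in electronic energy with zero-point energy above the separated molecules at ωB97M-V/def2-TZVP//B3LYP-D3(BJ)/def2-SVP in the gas phase. As a shift, the barrier, counted from the separated molecules, rises by 1.4 kcal/mol when electronic energy with zero-point energy takes the place of electronic energy at B3LYP-D3(BJ)/def2-SVP in the gas phase.

Enthalpy is the next kind, and the step comes to a barrier of 8.6 kcal/mol in enthalpy above the separated molecules at ωB97M-V/def2-TZVP//B3LYP-D3(BJ)/def2-SVP in the gas phase. Set beside the bare electronic energy, the barrier, counted from the separated molecules, moves by 0.7 kcal/mol when enthalpy takes the place of electronic energy at B3LYP-D3(BJ)/def2-SVP in the gas phase: the two values count as about the same.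

What happens with free energy? The same saddle point now stands at a barrier of 23.0 kcal/mol in free energy (harmonic, 1 atm) above the separated molecules at ωB97M-V/def2-TZVP//B3LYP-D3(BJ)/def2-SVP in the gas phase. Expressed as a shift, the barrier, counted from the separated molecules, rises by 15.1 kcal/mol when free energy (harmonic, 1 atm) takes the place of electronic energy at B3LYP-D3(BJ)/def2-SVP in the gas phase. The treatment of the low modes is the next choice, and it leads to a barrier of 23.2 kcal/mol in free energy (low modes after Grimme, 1 atm) above the separated molecules at ωB97M-V/def2-TZVP//B3LYP-D3(BJ)/def2-SVP in the gas phase.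

The standard state remains. Switching it gives a barrier of 21.1 kcal/mol in free energy (harmonic, 1 M) above the separated molecules at ωB97M-V/def2-TZVP//B3LYP-D3(BJ)/def2-SVP in the gas phase. Seen from the electronic energy, the barrier, counted from the separated molecules, rises by 13.2 kcal/mol when free energy (harmonic, 1 M) takes the place of electronic energy at B3LYP-D3(BJ)/def2-SVP in the gas phase. The same switch, applied to the low-mode treatment, gives a barrier of 21.3 kcal/mol in free energy (low modes after Grimme, 1 M) above the separated molecules at ωB97M-V/def2-TZVP//B3LYP-D3(BJ)/def2-SVP in the gas phase.

All of these numbers rest on one set of geometries. What do other levels make of those same structures? Side by side, the barrier in electronic energy above the separated molecules in the gas phase, always with the saddle point and the minima on both sides as optimised at B3LYP-D3(BJ)/def2-SVP, comes to 4.9 kcal/mol at B3LYP-D3(BJ)/def2-SVP, 12.2 kcal/mol at B3LYP/6-31G(d), 7.7 kcal/mol at PBE0-D3(BJ)/def2-TZVP and 7.9 kcal/mol at ωB97M-V/def2-TZVP. Against the geometry's own level, going from B3LYP-D3(BJ)/def2-SVP to B3LYP/6-31G(d)//B3LYP-D3(BJ)/def2-SVP, in electronic energy in the gas phase, raises the barrier, counted from the separated molecules, by 7.3 kcal/mol. From that same starting point, going from B3LYP-D3(BJ)/def2-SVP to PBE0-D3(BJ)/def2-TZVP//B3LYP-D3(BJ)/def2-SVP, in electronic energy in the gas phase, raises the barrier, counted from the separated molecules, by 2.8 kcal/mol.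

Where does the step lead, once the ring of `CN1N=C(c2c(F)c(F)c(F)c(F)c2F)OC12CCC2` has closed? The path shows a reaction energy of -38.5 kcal/mol in electronic energy between the minima at the two ends of the path at B3LYP-D3(BJ)/def2-SVP in the gas phase. The step carries a reaction energy of -47.0 kcal/mol in electronic energy between the minima at the two ends of the path at ωB97M-V/def2-TZVP//B3LYP-D3(BJ)/def2-SVP in the gas phase.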